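Seeing `C[CH2:9][S:4][S@@:1](c1ccncc1)=[O:3]>>C[CH:9]=[S:4].c1cc([S:1][OH:3])ccn1`, the forecaster reasoned that the sulfinyl oxygen O3 would reach over and pull H9 off C9 while the sulfur-sulfur bond would break in the same motion. As drawn, from left to right, this step is a syn elimination of a thiosulfinate over five centres, giving a thiocarbonyl compound and a sulfenic acid. On the left, C9 carries a methyl group, H9 and S4, and S4 is joined to S1, which carries O3 and the pyridine ring. On the right, the former H9 sits on O3, and O3 and the ring stay on S1. H9-O3 forms, H9-C9 breaks and S4-S1 breaks, C9-S4 rises to a double bond, and S1-O3 drops to a single bond.

The forecaster pictured a compact ring of C9, H9, O3, S1 and S4 at the transition state. The electrons of the carbon-hydrogen bond should become the new carbon-sulfur pi bond, and those of the sulfur-sulfur bond should end up on S1. The main cost was expected to lie in stretching the carbon-hydrogen bond toward a weakly basic oxygen and in starting to break the sulfur-sulfur bond before the new pi bond had grown in. The forecaster reasoned that the long, weak sulfur-sulfur bond would help. It also reasoned that the thiocarbonyl product would be a poor pi system and that the step would not run strongly downhill. The transition state should therefore not be particularly early. The forecaster judged the pyridine ring on S1 to be electron-withdrawing and expected it to lower the barrier somewhat. It guessed a figure for the barrier and one for each of the two breaking bonds at the transition state. With both of these partway along, the forecaster concluded that the transition state would be central.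

Now the computed structure. The saddle point of this step carries a single imaginary frequency of 1340i cm-1. Of the stretching of the three forming and breaking bonds in the imaginary mode, H9-O3 makes up 49%, and of the stretching of the three forming and breaking bonds in the imaginary mode, H9-C9 makes up 51%. Of the stretching of the three forming and breaking bonds in the imaginary mode, S4-S1 makes up 0%.

How far has the hydrogen moved? It starts on C9, with an H9-C9 distance of 1.11 Å at the reactant end of the path. The optimised structure has an H9-C9 distance of 1.37 Å at the transition state. The forecast of 1.35 Å for H9-C9 was 0.02 Å too short, which counts as a hit. What of the sulfur-sulfur bond? The starting structure has an S4-S1 distance of 2.21 Å at the reactant end of the path. The calculation then arrives at an S4-S1 distance of 2.62 Å at the transition state. The forecast of 2.60 Å for S4-S1 was 0.02 Å too short, which counts as a hit. On the oxygen side of the hydrogen stands an H9-O3 distance of 1.24 Å, and the path ends with an H9-O3 distance of 0.99 Å at the product end of the path.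

Energies come next. For these, unless something else is named, barriers are counted from the minimum at the reactant end of the path and given in electronic energy, in the gas phase, at ωB97M-V/def2-TZVP//B3LYP-D3(BJ)/def2-SVP. The step as a whole comes out with a reaction energy of 9.2 kcal/mol at ωB97M-V/def2-TZVP//B3LYP-D3(BJ)/def2-SVP in the gas phase, in electronic energy, between the minima at the two ends of the path. How high is the climb? The calculation gives a 28.9 kcal/mol barrier at ωB97M-V/def2-TZVP//B3LYP-D3(BJ)/def2-SVP in the gas phase, in electronic energy, above the minimum at the reactant end of the path. The blind forecast of 30.0 kcal/mol for the barrier in electronic energy above the minimum at the reactant end of the path at ωB97M-V/def2-TZVP//B3LYP-D3(BJ)/def2-SVP in the gas phase was 1.1 kcal/mol too high, which counts as a hit.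

That leaves the electrons and the look of the transition state. Charges are IAO charges and bond orders are Wiberg bond orders in the IAO basis, at B3LYP-D3(BJ)/def2-SVP. O3 comes with a charge of -0.80 e on O3 at the reactant end of the path, then a charge of -0.65 e on O3 at the transition state. S1 comes with a charge of 0.97 e on S1 at the reactant end of the path, then a charge of 0.71 e on S1 at the transition state. H9 carries a charge of 0.15 e on H9 at the reactant end of the path, then a charge of 0.24 e on H9 at the transition state. Around the hydrogen the structure has H9-C9 with a bond order of 0.43 and H9-O3 with a bond order of 0.44. On the sulfur side stand S4-S1 with a bond order of 0.38 and C9-S4 with a bond order of 1.38.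

How far along are the bonds? H9-C9 has made 53% of its change in bond order, while H9-O3 has made 55% of its change in bond order. S4-S1 has made 52% of its change in bond order. On average the three forming and breaking bonds stand at 53% of their change in bond order. The calculation adds a synchronicity of 0.98 at the transition state. Along the path the bonds change in one stage. At the transition state, H9-O3, H9-C9 and S4-S1 are about equally far along. The blind forecast that the transition state would be central holds: this is a central transition state.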